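`[H]/N=[C:9]1/[N:8]=[CH:6]C[C:1]1=C`

C1-C6 has to form and C9-C1 has to break in `[H]/N=[C:9]1/[N:8]=[CH:6]C[C:1]1=C>>C=[C:1]1C[CH:6]1[N:8]=[C:9]=N`. A class means here the same pattern of bonds that form, break or change their order, between the same elements; its members are steps of two public data sets, computed anew.

The reactant is a five-membered ring of four carbons and one nitrogen. Going round it from C9, the ring runs through N8, then C6, then an unlabelled methylene carbon, then C1, which is bonded to C9. The one double bond inside the ring joins C6 and N8, and C9-N8 is drawn as a single bond. Outside the ring, C9 carries a double bond to a second nitrogen, and that outer nitrogen bears one hydrogen. C9 is thus bonded to two nitrogens and to C1. C1 carries a double bond to a terminal methylene group. C6 bears one hydrogen, and N8 bears no substituent, its two bonds both lying within the ring. C1 and C6 are unbonded in the reactant, with the ring methylene carbon standing between them.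

In this step C1-C6 forms between the two carbons flanking that methylene carbon, and C9-C1 breaks, which opens the five-membered ring. C9-N8 rises to a double bond, and C6-N8 drops to a single bond. C1, C6, N8 and C9 are the reacting atoms, and at the saddle point they form a ring of four atoms.

The product is a methylenecyclopropane: its new ring has three members, C1, C6 and the methylene carbon. C6 now bears N8, and N8 and C9 belong to an open carbodiimide unit that ends in the outer nitrogen with its hydrogen.

Gas phase, electronic energies, barriers from the minimum at the reactant end of the path; the geometries come from B3LYP-D3(BJ)/def2-SVP. This step's barrier is 85.4 kcal/mol at M06-2X/def2-TZVP and 88.1 kcal/mol at ωB97M-V/def2-TZVP: it moves by +2.7 kcal/mol. Eight of ten of the 135 steps of its class computed alike show a move between -1.7 kcal/mol and +2.5 kcal/mol, with a median of +0.7 kcal/mol: this step lies over the upper end of that span. A next step of this class computed alike: its barrier at M06-2X/def2-TZVP plus the class's median, give or take 2.4 kcal/mol, is what to expect at ωB97M-V/def2-TZVP: it held in eight of ten or more of these steps. For this step too the sum came within the allowance: 86.1 kcal/mol, 2.0 kcal/mol from its barrier at ωB97M-V/def2-TZVP; the allowance is the longer of the span's two sides, so a step beyond the span's nearer end can still lie within the allowance; without the median added the miss is 2.7 kcal/mol; this step is one of the 135 steps counted.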